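`CC(=O)/[C:1](=[CH:7]/[CH-:6][N+:8](C)=[CH2:4])[CH3:10]`

What stays the same in both reactions is the chain C10, C1, C7, C6, N8, C4, with H10 on C10. I write the two reactions out. The acetyl member: `CC(=O)/[C:1](=[CH:7]/[CH-:6][N+:8](C)=[CH2:4])[CH3:10]>>CC(=O)[C:1](/[CH:7]=[CH:6]\[N:8](C)[CH3:4])=[CH2:10]`. The pentafluorophenyl member: `C[N+:8](=[CH2:4])[CH-:6]/[CH:7]=[C:1](/c1c(F)c(F)c(F)c(F)c1F)[CH3:10]>>C[N:8]([CH3:4])/[CH:6]=[CH:7]\[C:1](c1c(F)c(F)c(F)c(F)c1F)=[CH2:10]`.

I read the drawings. H10-C10 breaks. H10-C4 forms. H10 travels from one end of the chain to the other in the same step. C10 starts as a methyl carbon on C1 and ends as a methylene end. C4 starts as a methylene end on N8 and ends as a methyl group. Along the way, C10-C1 rises to a double bond and C7-C6 rises to a double bond. C1-C7 drops to a single bond and N8-C4 drops to a single bond. The formal charges on N8 and C6 are gone in the drawn product.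

Now the one change. It is the group on C1: an acetyl group in one reaction, a pentafluorophenyl ring in the other. Neither bond to H10 touches C1. But C1 is bonded directly to C10, the atom that gives up H10. The group therefore sits next to a reacting atom, and C4 lies at the other end of the chain.

I have three open questions. What does the swap do to the barrier? What happens at the transition state, bond by bond? Where does each step end?

I need energies now. Unless the sentence names something else, read every energy as electronic energy at ωB97M-V/def2-TZVP on geometries from B3LYP-D3(BJ)/def2-SVP in the gas phase and every barrier as measured from the minimum at the reactant end of the path. The barrier comes out of the calculation like this: going from the acetyl member to the pentafluorophenyl member lowers the barrier in electronic energy above the minimum at the reactant end of the path at ωB97M-V/def2-TZVP//B3LYP-D3(BJ)/def2-SVP in the gas phase by 1.1 kcal/mol, from 6.8 kcal/mol to 5.7 kcal/mol.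

Now the transition states. The bond orders are of Wiberg's kind, in the IAO basis and the charges are IAO charges, at B3LYP-D3(BJ)/def2-SVP. I start with H10-C10, the breaking bond beside the group, and set it against H10-C4. How do the two stand in the acetyl member? H10-C10 and H10-C4 are about equally far along at the transition state of the acetyl member. And with the ring on C1? At the transition state of the pentafluorophenyl member, H10-C10 and H10-C4 are about equally far along.

Charges next, member against member. For the carbon that H10 leaves, the calculation has -0.34 e on C10 at the transition state of the acetyl member and -0.36 e on C10 at the transition state of the pentafluorophenyl member. For the carbon that receives H10, it has -0.26 e on C4 at the transition state of the acetyl member and -0.28 e on C4 at the transition state of the pentafluorophenyl member.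

What about H10 itself, and how evenly do the bonds change? The two members are about the same in the mean share of their change in bond order that the two forming and breaking bonds have made, the charge on H10 and the synchronicity, all at the transition state. Where on the path does the saddle point lie? The transition state is early in both members.

On to the products, `C=C(/C=C\N(C)C)C(C)=O` and `C=C(/C=C\N(C)C)c1c(F)c(F)c(F)c(F)c1F`. Where does each step end? The reaction energy in electronic energy between the minima at the two ends of the path at ωB97M-V/def2-TZVP//B3LYP-D3(BJ)/def2-SVP in the gas phase for the acetyl member, -20.1 kcal/mol, is higher than that for the pentafluorophenyl member, -24.3 kcal/mol.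

I finish with one last pair of barriers. The acetyl member has a barrier of 4.8 kcal/mol in electronic energy above the minimum at the reactant end of the path at B3LYP-D3(BJ)/def2-SVP in the gas phase for the acetyl member. The pentafluorophenyl member has a barrier of 3.6 kcal/mol in electronic energy above the minimum at the reactant end of the path at B3LYP-D3(BJ)/def2-SVP in the gas phase for the pentafluorophenyl member.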